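In `CC(C)C[C:8]#[N+:9][CH-:3]/[CH:4]=[N:2]/C>>CC(C)C[c:8]1[n:2](C)[cH:4][cH:3][n:9]1` the one bond to be made is C8-N2, and no bond has to be broken. The step drawn here, read from left to right, is a ring closure of a C-imidoyl nitrile ylide to an imidazole. The reactant holds the open chain C8, N9, C3, C4, N2. C8 bears the isobutyl group through its methylene carbon and is triply bonded to N9, which carries the formal positive charge. N9 is joined to C3, a carbon with one hydrogen and the formal negative charge. C3 is singly bonded to C4, which has one hydrogen and a double bond to N2, and N2 bears the methyl group. The chain ends, C8 and N2, become neighbours in the product, a five-membered ring with no formal charge. In that ring, drawn with localised bonds, C3-C4 rises to a double bond, C4-N2 drops to a single bond and C8-N9 drops to a double bond. N2 now has bonds to C8, C4 and the methyl group, and N9 has two ring neighbours, C8 and C3, and no substituent. Gas phase, electronic energies, barriers from the reactant at its lowest located minimum; the geometries come from B3LYP-D3(BJ)/def2-SVP. 3.8 kcal/mol at B3LYP-D3(BJ)/def2-SVP, 1.8 kcal/mol at ωB97M-V/def2-TZVP: this step's barrier moves by -2.0 kcal/mol between the two. The class's own record, 77 steps computed alike: a median move of -0.5 kcal/mol, eight of ten from -1.1 kcal/mol to +1.0 kcal/mol: this step lies under the lower end of that span. A small median move, -0.5 kcal/mol: the allowance is what to mind; the barrier at ωB97M-V/def2-TZVP of a next step computed alike is estimated by its barrier at B3LYP-D3(BJ)/def2-SVP with the class's median added, give or take 1.5 kcal/mol: in eight of ten cases or more a counted step stayed within the allowance. With no median added, this step's two barriers, 3.8 kcal/mol and 1.8 kcal/mol, are 2.0 kcal/mol apart; the sum with the median, 3.3 kcal/mol, is 1.5 kcal/mol off, within the allowance; that allowance is the span's longer side from the median: a step can lie beyond the end nearer the median and within the allowance. The 77 steps counted include this step.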